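`C[S:2][O:3][C@@H:1](C)[C:4]#[C:6]C1OCCO1`

The ring of five atoms at the saddle point runs C1, O3, S2, C6, C4 and back to C1, and the step it belongs to is this one: `C[S:2][O:3][C@@H:1](C)[C:4]#[C:6]C1OCCO1>>C[S@:2](=[O:3])[C:6](C1OCCO1)=[C:4]=[CH:1]C`. On the left, S2 carries a methyl group and is joined to O3. O3 is joined to C1, which bears a methyl group and a hydrogen and is joined to C4. C4 and C6 are the two carbons of the triple bond, and C6 carries the ring with two oxygens. On the right, S2 sits on C6, and O3 is bonded to S2 alone. Reading across, C6-S2 forms and C1-O3 breaks. O3-S2 rises to a double bond, and so does C4-C1. C6-C4 is drawn triple on the left and double on the right.

The step drawn here, read from left to right, is a [2,3]-sigmatropic rearrangement of a propargylic sulfenate to an allenyl sulfoxide.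

Note to self on where the structures come from: the saddle point and the minima on both sides were optimised at B3LYP-D3(BJ)/def2-SVP, and every other level here is a single point on those structures. Open questions: how high is the barrier at the level of the geometry, what does each other level give for it, and does the reaction energy keep its sign from level to level?

Convention for these notes: unless the sentence names something else, read every energy as electronic energy at B3LYP-D3(BJ)/def2-SVP in the gas phase and every barrier as measured from the reactant at its lowest located minimum. The calculation starts us off with a barrier that comes to 18.5 kcal/mol in electronic energy above the reactant at its lowest located minimum at B3LYP-D3(BJ)/def2-SVP in the gas phase. For the two ends of the step, it has a reaction energy that comes to 4.2 kcal/mol in electronic energy between the reactant and the product, each at its lowest located minimum at B3LYP-D3(BJ)/def2-SVP in the gas phase.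

Now the same basis set with the dispersion term removed. What is the barrier then? On those same geometries the calculation yields a barrier that comes to 20.3 kcal/mol in electronic energy above the reactant at its lowest located minimum at B3LYP/def2-SVP//B3LYP-D3(BJ)/def2-SVP in the gas phase. At B3LYP-D3(BJ)/def2-SVP, in electronic energy, the D3(BJ) dispersion term lowers the barrier, counted from the reactant at its lowest located minimum, by 1.8 kcal/mol. The two ends of the step come out with a reaction energy that comes to 5.4 kcal/mol in electronic energy between the reactant and the product, each at its lowest located minimum at B3LYP/def2-SVP//B3LYP-D3(BJ)/def2-SVP in the gas phase.

Next on my list is a level where both the method and the basis set differ from the level of the geometry. What number belongs to the barrier there? Still on those geometries, the calculation brings a barrier that comes to 20.4 kcal/mol in electronic energy above the reactant at its lowest located minimum at M06-2X/def2-TZVP//B3LYP-D3(BJ)/def2-SVP in the gas phase. From B3LYP-D3(BJ)/def2-SVP to M06-2X/def2-TZVP//B3LYP-D3(BJ)/def2-SVP the barrier, counted from the reactant at its lowest located minimum, rises by 1.9 kcal/mol; both barriers are in electronic energy in the gas phase. What about the sign of the reaction energy? Here the calculation arrives at a reaction energy that comes to -1.0 kcal/mol in electronic energy between the reactant and the product, each at its lowest located minimum at M06-2X/def2-TZVP//B3LYP-D3(BJ)/def2-SVP in the gas phase.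

Last comes a level that carries the dispersion term again and shares its basis set with the previous entry. How high is the barrier here? On those geometries once more, the result is a barrier that comes to 12.5 kcal/mol in electronic energy above the reactant at its lowest located minimum at PBE0-D3(BJ)/def2-TZVP//B3LYP-D3(BJ)/def2-SVP in the gas phase. From B3LYP-D3(BJ)/def2-SVP to PBE0-D3(BJ)/def2-TZVP//B3LYP-D3(BJ)/def2-SVP the barrier, counted from the reactant at its lowest located minimum, falls by 6.0 kcal/mol; both barriers are in electronic energy in the gas phase. The step as a whole closes the list with a reaction energy that comes to -9.0 kcal/mol in electronic energy between the reactant and the product, each at its lowest located minimum at PBE0-D3(BJ)/def2-TZVP//B3LYP-D3(BJ)/def2-SVP in the gas phase.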